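`O=[C:3]1[O:2][C@@H:1]2[CH:6]=[CH:8][C@@:9]1(Cl)[CH:11]=[C:5]2c1cccs1`

What sits on the reacting atoms? C9 carries a chlorine and is bonded to C3, the carbonyl carbon of the bridge. C1 carries a hydrogen and is bonded to O2, the ring oxygen of the bridge. C5, next to C1, bears the thienyl group and a double bond to C11; C11 is bonded to C9. On the other side, C6 on C1 has a double bond to C8, and C8 is bonded to C9. The reaction as drawn is `O=[C:3]1[O:2][C@@H:1]2[CH:6]=[CH:8][C@@:9]1(Cl)[CH:11]=[C:5]2c1cccs1>>O=[C:3]=[O:2].Cl[c:9]1[cH:8][cH:6][cH:1][c:5](-c2cccs2)[cH:11]1`. As drawn, from left to right, this step is a retro-Diels-Alder loss of carbon dioxide from the bicyclic adduct of a 2-pyrone and an alkyne. Two bonds break: C9-C3 and C1-O2.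

The forecaster reasoned that a strongly exothermic fragmentation should need only slight stretching of these two bonds at its transition state. So the transition state should be early. The forecaster expected the forming ring to stabilise the transition state and to keep the barrier down. The forecaster judged C1-O2 the weaker of the pair. It reasoned that stretching C1-O2 would put positive charge on C1 between the two ring alkenes; stretching C9-C3 would put charge on the chlorine-bearing carbon, and that would be less favourable. C1-O2 should therefore change ahead of C9-C3. The path should still run in one stage, through a single transition state with no intermediate plateau.

Take nothing on trust from here. In the calculation, the level is B3LYP-D3(BJ)/def2-SVP in the gas phase and the energies are given in electronic energy, unless something else is named; a barrier is counted from the minimum at the reactant end of the path. The bond orders are of Wiberg's kind, in the IAO basis and the charges are IAO charges.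

How long are C9-C3 and C1-O2 near the start of the stretch? At 3% of the stretch of the path in which the bonds change the electronic energy at B3LYP-D3(BJ)/def2-SVP in the gas phase is 4.5 kcal/mol above the minimum at the reactant end of the path, with C9-C3 at 1.61 Å (bond order 0.83), C1-O2 at 1.58 Å (0.82).

Where does the transition state lie? The transition state lies at 35% of the stretch of the path in which the bonds change. The blind forecast that the transition state would be early does not hold: the two breaking bonds have made 41% of their change in bond order at the transition state, on average: by that measure (under 40% early, over 60% late) it is central; where it lies on the way, in per cent of the stretch, is another measure.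

Do C1-O2 and C9-C3 change together or one after the other? The blind forecast that C1-O2 would change before C9-C3 along the path has the numbers leaning in its favour: the bond orders further along the stretch put C1-O2 slightly ahead, though not by enough on every measure for a firm call.

How many stages does the path have? The forecast that the path would run in one stage holds: the path runs in one stage.

What remains of C9-C3 and C1-O2 further along the stretch? At 74% of the stretch of the path in which the bonds change the electronic energy at B3LYP-D3(BJ)/def2-SVP in the gas phase is 6.3 kcal/mol below the minimum at the reactant end of the path, with C9-C3 at 2.19 Å (bond order 0.17), C1-O2 at 2.14 Å (0.10). The point at 74% of that stretch is not the path's end: its energy stands 49.4 kcal/mol above the minimum at the product end of the path. The step comes with a reaction energy in electronic energy between the minima at the two ends of the path at B3LYP-D3(BJ)/def2-SVP in the gas phase that comes to -55.7 kcal/mol.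

How high is the barrier? The calculation gives a barrier of 19.9 kcal/mol in electronic energy above the minimum at the reactant end of the path at ωB97M-V/def2-TZVP//B3LYP-D3(BJ)/def2-SVP in the gas phase. Beside it stands a barrier of 15.3 kcal/mol in electronic energy above the minimum at the reactant end of the path at B3LYP-D3(BJ)/def2-SVP in the gas phase. The blind forecast of 26.0 kcal/mol for the barrier in electronic energy above the minimum at the reactant end of the path at B3LYP-D3(BJ)/def2-SVP in the gas phase was 10.7 kcal/mol too high.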